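Start with the ring in this reaction, `COC(=O)C[n:3]1[n:6][n:4][c:8](C)[n:2]1>>COC(=O)C[N-:3][N+:2]#[C:8]C.[N:6]#[N:4]`, and with what sits on it: N3 carries a methylene group, that methylene carries a methyl ester, and C8 carries a methyl group. The step drawn here, read from left to right, is a loss of dinitrogen from a 2,5-disubstituted tetrazole to a nitrile imine.

What else can you read off the reactant? It holds a five-membered ring of four nitrogens and one carbon, drawn with no formal charges. Go round that ring from the nitrogen with the ester chain and you meet N3, N6, N4, C8 and N2, and then N3 again. N2, N4 and N6 carry no substituent, so the two substituted ring atoms are N3 and C8. N2 is the one atom between them on one side of the ring, and N6 and N4 lie between them on the other.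

Which bonds change? Two bonds break: C8-N4 and N3-N6. With those two gone, the pair N6 and N4 stands free of the ring. It leaves as a molecule of dinitrogen, with N6-N4 drawn as a triple bond. And what remains of the ring? An open chain, with N3 joined to N2 and N2 joined to C8. In that chain C8-N2 is drawn as a triple bond, N2 bears a formal positive charge, N3 bears a formal negative charge and keeps its methylene and ester, and C8 keeps its methyl group.

Barriers from the reactant at its lowest located minimum, in electronic energy, in the gas phase, on geometries optimised at B3LYP-D3(BJ)/def2-SVP. 41.8 kcal/mol at B3LYP-D3(BJ)/def2-SVP, 48.2 kcal/mol at ωB97M-V/def2-TZVP: this step's barrier moves by +6.4 kcal/mol between the two. For that change the class's median is +7.9 kcal/mol over 125 steps computed alike; eight of ten lie between +6.8 kcal/mol and +9.0 kcal/mol; this step lies under the lower end of that span. Add the class's median to a barrier at B3LYP-D3(BJ)/def2-SVP: in eight of ten or more of these steps the sum lay within 1.1 kcal/mol of the barrier at ωB97M-V/def2-TZVP; on a next step of the class allow for as much. This step's own sum, 49.7 kcal/mol, misses its barrier at ωB97M-V/def2-TZVP by 1.5 kcal/mol: more than the allowance.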